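The question is which way round the nitrone `CC(C)(C)[N+:7](=[CH2:8])[O-:9]` adds across the alkyne `CS[C:6]#[C:4]C`, and how high the barrier is on each path. In the nitrone, N7 carries a tert-butyl group and a positive formal charge, O9 carries a negative formal charge, and C8 is a methylene end. In the alkyne, C6 bears a methylthio group and C4 bears a methyl group, with the triple bond between them.

Two bonds form on either path, and the fork lies in which alkyne carbon meets which nitrone end. The methylthio-bearing carbon at carbon path is `CC(C)(C)[N+:7](=[CH2:8])[O-:9].CS[C:6]#[C:4]C>>CS[C:6]1=[C:4](C)[O:9][N:7](C(C)(C)C)[CH2:8]1`: here C8-C6 and O9-C4 form, and the product is `CSC1=C(C)ON(C(C)(C)C)C1`. The methylthio-bearing carbon at oxygen path is `CC(C)(C)[N+:7](=[CH2:8])[O-:9].CS[C:6]#[C:4]C>>CS[C:6]1=[C:4](C)[CH2:8][N:7](C(C)(C)C)[O:9]1`: here C8-C4 and O9-C6 form, and the product is `CS[C:6]1=[C:4](C)[CH2:8][N:7](C(C)(C)C)[O:9]1`. Either way a ring of five atoms closes, C4-C6 drops from a triple to a double bond, and C8-N7 drops to a single bond.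

From the structures alone, the forecaster reasoned that O9 would be the electron-rich, nucleophilic end of the nitrone and C8 its electron-poor, electrophilic end. The forecaster reasoned that the lone pair on sulfur would push electron density onto the remote C4. The forecaster thought that the methyl group on C4 should add to this in the same sense, which is probably mistaken, as a methyl group tends to push π density towards the far carbon, here C6. On the forecaster's reasoning, C6 would then be left as the relatively electron-poor carbon. The forecaster argued that the matched pairing would put C4 against C8 and C6 against O9. Sulfur and the ring oxygen would then share one carbon of the new double bond, which should stabilise both the transition state and the product. The other orientation would join electron-poor C6 to electron-poor C8 and electron-rich C4 to electron-rich O9, a mismatch in the forecaster's view. The forecaster expected that the methylthio-bearing carbon at oxygen path would have the lower barrier. The forecaster guessed a figure for the gap as well.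

The setting, unless another is named: electronic energy, ωB97M-V/def2-TZVP//B3LYP-D3(BJ)/def2-SVP, the gas phase, with a barrier measured from the separated molecules. The blind forecast that the methylthio-bearing carbon at oxygen path would have the lower barrier does not hold: the barrier in electronic energy above the separated molecules at ωB97M-V/def2-TZVP//B3LYP-D3(BJ)/def2-SVP in the gas phase on the methylthio-bearing carbon at oxygen path, 14.0 kcal/mol, is higher than that on the methylthio-bearing carbon at carbon path, 10.4 kcal/mol. The blind forecast of 2.5 kcal/mol for the gap by which the methylthio-bearing carbon at oxygen path would lie below the other, both barriers taken in electronic energy above the separated molecules at ωB97M-V/def2-TZVP//B3LYP-D3(BJ)/def2-SVP in the gas phase, came out 6.1 kcal/mol too large.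

In the calculation, the barrier in electronic energy above the separated molecules at ωB97M-V/def2-TZVP//B3LYP-D3(BJ)/def2-SVP in the gas phase of the methylthio-bearing carbon at carbon path lies 3.6 kcal/mol below that of the methylthio-bearing carbon at oxygen path. The methylthio-bearing carbon at carbon path is favoured over the methylthio-bearing carbon at oxygen path, of the paths computed.

Next come the saddle points themselves, where the reacting atoms form a ring of five atoms on each path. Bond orders are Wiberg bond orders in the IAO basis, at B3LYP-D3(BJ)/def2-SVP. One saddle point shows lengths of 2.20 Å for C8-C6 and 2.10 Å for O9-C4 at the transition state of the methylthio-bearing carbon at carbon path. There, C8-C6 has covered 33% of the way to its product bond order, and O9-C4 has covered 29% of the way to its product bond order. Put as a comparison of these two bonds, at the transition state of the methylthio-bearing carbon at carbon path, C8-C6 and O9-C4 are about equally far along.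

The other saddle point shows lengths of 2.10 Å for C8-C4 and 2.27 Å for O9-C6 at the transition state of the methylthio-bearing carbon at oxygen path. There, C8-C4 has covered 38% of the way to its product bond order, and O9-C6 has covered 25% of the way to its product bond order. Placed on the reaction path, the transition state is early in both paths.

The two ring products remain: the reaction energy in electronic energy between the separate, relaxed molecules of the two sides at ωB97M-V/def2-TZVP//B3LYP-D3(BJ)/def2-SVP in the gas phase on the methylthio-bearing carbon at carbon path, -51.7 kcal/mol, is lower than that on the methylthio-bearing carbon at oxygen path, -48.6 kcal/mol. At this level, the forecaster's guess that having sulfur and the ring oxygen on one carbon would stabilise the product does not hold.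

A second pair of barriers stands beside these: the barrier in electronic energy above the separated molecules at B3LYP-D3(BJ)/def2-SVP in the gas phase on the methylthio-bearing carbon at carbon path, 5.8 kcal/mol, is lower than that on the methylthio-bearing carbon at oxygen path, 8.1 kcal/mol.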